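Bonds to make and break in `CC(=O)[CH:2](C(C)=O)[CH2:5][S@@:3](C)=[O:4]>>CC(=O)[C:2](C(C)=O)=[CH2:5].C[S:3][OH:4]`: H2-O4 forms, H2-C2 and C5-S3 break. As drawn, from left to right, this step is a sulfoxide syn elimination. The reactant is a diketone in which C2 carries two acetyl groups, the hydrogen H2 and the methylene carbon C5. C5 is joined to S3, a sulfur drawn as a stereocentre, with a methyl group and the oxygen O4 as its other partners. The two atoms that leave, H2 and S3, sit on neighbouring carbons, C2 and C5, and the oxygen that receives H2 is the one bonded to S3. H2 passes from C2 to O4. C2-C5 rises to a double bond. The sulfur-oxygen bond is drawn double in the reactant and single in the product. One product is an alkene, with C5 as a terminal methylene and C2 bearing the two acetyl groups. The other is a small molecule of three heavy atoms: S3 bonded to a methyl group and to O4, with the former H2 on O4. No structure was relaxed in a solvent model: each such model acts on the gas-phase geometries as they are; one level serves throughout, B3LYP-D3(BJ)/def2-SVP, and the energies are electronic; the zero of every barrier is the reactant at its lowest located minimum. For this step a barrier of 10.6 kcal/mol in the gas phase stands beside one of 10.8 kcal/mol in a conductor-like polarizable continuum model of acetonitrile: the change of medium shifts the barrier by +0.2 kcal/mol. Across the 127 steps counted in this class, eight of ten shifts lie from +0.8 kcal/mol to +3.0 kcal/mol, around a median of +2.0 kcal/mol; this step, itself not counted, lies below that span. Turning to a further step of this class, add 2.0 kcal/mol to its barrier in the gas phase to estimate the one in the conductor-like model of acetonitrile; that estimate has a margin of 1.2 kcal/mol, the farthest that the span runs from its median; the margin takes up the spread of the shift: how near a continuum model comes to a real solvent is another matter; at 1.2 kcal/mol the margin is over half of the median's 2.0 kcal/mol: the rule says which way the barrier shifts rather than how far. On the present step 10.6 kcal/mol plus 2.0 kcal/mol comes out at 12.6 kcal/mol; in the conductor-like model of acetonitrile the calculation finds 10.8 kcal/mol; the two lie 1.8 kcal/mol apart, outside the margin; with nothing added the gap would be 0.2 kcal/mol: on this step the rule does worse than leaving the barrier as it is. Oxidised sulfur needs a larger basis than def2-SVP. B3LYP-D3(BJ)/def2-SVP puts this step's gas-phase barrier too low: on the same geometries ωB97M-V/def2-TZVP gives 18.4 kcal/mol.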